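The step is `[Rh+2:3]<-1<-2<-3<-4(<-[cH]5[cH-]1[cH]4[cH]3[cH]52)([O:1]C(=[O:5])C(C)(C)C)<-[n:4]1c(-c2[cH:6]ccnc2)nc(Nc2cc(ccc2OC)C)cc1C(F)(F)F>>[Rh+2:3]<-1<-2<-3<-4<-5(<-[O:1]=C([OH:5])C(C)(C)C)(<-[cH]6[cH]4[cH-]1[cH]3[cH]62)[c:6]1c(cncc1)-c1nc(Nc2cc(C)ccc2OC)cc([n:4]51)C(F)(F)F`. Start at the far end of the ligand, at a benzene ring with methoxy and methyl groups, which hangs on an amine nitrogen. That nitrogen sits on a pyrimidine ring, and the pyrimidine carbon between the ring nitrogens carries a pyridine ring. Ring nitrogen N4 stands between that carbon and the carbon with the trifluoromethyl group, and N4 lends its electrons to Rh3, the end of the walk. OrbMol v2 (a neural network potential) supplied both geometries and energies. The ligands on Rh3 at the start include cyclopentadienyl and pivalate. The step is a carbon-hydrogen cleavage at rhodium in which a bound carboxylate takes the hydrogen. The pivalate holds the metal through O1, while its carbonyl oxygen O5 stays free, and C6 is the pyridine carbon beside the junction with the pyrimidine, carrying H6. In the drawing Rh3-C6 and H6-O5 form while C6-H6 breaks. In the drawn end, O1 is the carbonyl oxygen of pivalic acid on the metal, and a five-membered ring runs through Rh3, C6, the junction carbon, the pyrimidine carbon and N4. At the start C6 is within reach of Rh3, a contact that is not drawn. The complex is a singly charged cation, taken without a counterion. The start is the form with one arm of the carboxylate free, and the cost of reaching it from the chelate is left out.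

How far must C6 travel to the metal, and how far has the hydrogen gone at the saddle? In the first minimum Rh3-C6 is 2.63 Å, at the transition state 2.24 Å, in the second minimum 2.01 Å. In the first minimum C6-H6 is 1.08 Å, at the transition state 1.27 Å, and at the transition state H6-O5 is 1.42 Å, in the second minimum 0.98 Å. Does the hydrogen pass along a line between carbon and oxygen? The angle C6-H6-O5 measures 158° in the transition state. Do the other contacts on the metal hold during the transfer? At the saddle point Rh3-N4 stands at 2.14 Å; it is 2.12 Å in the first minimum and 2.15 Å in the second minimum, and Rh3-O1 goes from 2.02 Å through 2.06 Å in the transition state to 2.13 Å. What angles does C6 make at the metal? The angle N4-Rh3-C6 moves from 79° at the saddle to 79° in the second minimum, and the angle O1-Rh3-C6 is 102° in the transition state.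

What does the passage cost? OrbMol v2 imitates ωB97M-V/def2-TZVPD; a small network taught at that level on like steps corrected the electronic energies. The electronic energies contain no zero-point energy, and a hydrogen moves in this step. Energies are gas-phase electronic energy, counted from the starting minimum. The path climbs to a saddle point 9.2 kcal/mol above the start. The path was traced from one initial conformer. The second minimum sits behind a barrier of 24.3 kcal/mol for the way back. The end lies 15.1 kcal/mol below the start. The remaining steps of the cycle were not computed.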